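`C[CH:2](C)[CH2:7][NH:4][CH2:8]N`

Two methyl groups sit on C2 and an amino group sits on C8 in the reaction as drawn, `C[CH:2](C)[CH2:7][NH:4][CH2:8]N>>N/[CH:8]=[NH+:4]\[CH2-:7].C[CH2:2]C`. In this step a carbon-hydrogen bond forms, a carbon-carbon bond breaks, a carbon-hydrogen bond breaks and a carbon-nitrogen single bond becomes a double bond; the steps of its class, steps that start from one molecule, taken from two public data sets and computed anew, all share this pattern of bonds between the same elements. Membership goes by the changing bonds and by which of them share an atom, not by what else the molecule bears; the largest member has 10 non-hydrogen atoms. The reactant, `C[CH:2](C)[CH2:7][NH:4][CH2:8]N`, is one open chain with the secondary amine nitrogen N4 inside it. One neighbour of N4 is the methylene carbon C7, and C7 is bonded to C2, which bears one hydrogen besides its two methyl groups. The other neighbour of N4 is C8, which bears two hydrogens, one of them H8, besides its amino group. N4 itself bears one hydrogen. C2-C7 breaks and C8-H8 breaks, and C2-H8 forms, with the same hydrogen (the former H8) bonded to C2 on the right of the arrow. C8-N4 rises to a double bond. One molecule on the left gives two on the right. One of the two is propane, `C[CH2:2]C`, where C2 bears the former H8 and the two methyl groups. The other, `[CH2-:7]/[NH+:4]=[CH:8]\N`, is new in its carbon-nitrogen double bond: C8 now bears the amino group and one hydrogen, N4 bears its hydrogen and a formal positive charge, and C7 is a methylene end with a formal negative charge. In this class one molecule passes through the saddle point; level, geometries and harmonic frequencies: B3LYP-D3(BJ)/def2-SVP; an ideal gas, 298.15 K, 1 atm; barriers count from the minimum at the reactant end of the path. The Gibbs free energy of activation is the electronic barrier plus the changes in zero-point energy and thermal enthalpy, plus the entropy term, which is minus the temperature times the change in entropy. This step's barrier goes from 77.5 kcal/mol in electronic energy to 71.6 kcal/mol in free energy: by -5.9 kcal/mol. A lone molecule gives up neither its translation nor much of its rotation on the way up, so the entropy term stays small: -0.7 kcal/mol. The class is counted over 69 steps: their median correction is -6.3 kcal/mol, and four in five of them fall between -7.3 kcal/mol and -4.1 kcal/mol; the step told here lies inside that range. On a further step of the class take 6.3 kcal/mol off the electronic barrier and keep a margin of 2.2 kcal/mol: that held in at least four of five counted steps. Here: 77.5 kcal/mol less 6.3 kcal/mol leaves 71.2 kcal/mol, against 71.6 kcal/mol computed: 0.4 kcal/mol apart, inside the margin. With the geometries unchanged, a better level, ωB97M-V/def2-TZVP, gives this step an electronic barrier of 85.7 kcal/mol.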